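In `C[C:7]#[N+:2][CH-:5]/[CH:10]=[C:8](/c1ccc(Cl)cc1)[CH3:4]>>C/[CH:7]=[N:2]/[CH:5]=[CH:10]\[C:8](c1ccc(Cl)cc1)=[CH2:4]` the bond H4-C4 has to break and the bond H4-C7 has to form. The step drawn here, read from left to right, is a [1,6] shift of hydrogen from a methyl group, cis to the dipole on the far carbon of the vinyl group, to the nitrile carbon of a C-vinyl nitrile ylide, giving a 2-azatriene. Reading it the way I read any scheme, I start with where the hydrogen sits. H4 begins on C4, the methyl carbon bonded to C8, and C8 also carries the chlorophenyl ring. It ends on C7, the carbon that carries the other methyl group and is bonded to N2. Between those two carbons runs the chain C8, C10, C5, N2. The left side carries a plus charge on N2 and a minus charge on C5; the right side carries no formal charges. The rest of the drawing has to reorganise to allow that: C4-C8 rises to a double bond, C10-C5 rises to a double bond, C8-C10 drops to a single bond, and N2-C7 drops from a triple to a double bond.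

Two things interest me about this step. How high is the saddle point between these structures, and how much energy separates the two ends? A third question comes with any computed barrier: how far does the number differ from one level to another?

The saddle point and the minima on both sides were optimised at B3LYP-D3(BJ)/def2-SVP in the gas phase; that is the geometry's own level. Every other level here is a single point on those same geometries. Here the level is B3LYP-D3(BJ)/def2-SVP in the gas phase, energies are told in electronic energy and a barrier is measured from the reactant at its lowest located minimum, save where something else is named. The calculation finds a 12.4 kcal/mol barrier above the reactant at its lowest located minimum, in electronic energy at B3LYP-D3(BJ)/def2-SVP in the gas phase for this step. The step as a whole carries a reaction energy that comes to -18.9 kcal/mol between the reactant and the product, each at its lowest located minimum, in electronic energy at B3LYP-D3(BJ)/def2-SVP in the gas phase.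

Now the single point at M06-2X/6-31G(d). What barrier comes out there? The saddle point carries a 13.7 kcal/mol barrier above the reactant at its lowest located minimum, in electronic energy at M06-2X/6-31G(d)//B3LYP-D3(BJ)/def2-SVP in the gas phase. For the two ends there is a reaction energy that comes to -23.5 kcal/mol between the reactant and the product, each at its lowest located minimum, in electronic energy at M06-2X/6-31G(d)//B3LYP-D3(BJ)/def2-SVP in the gas phase. From B3LYP-D3(BJ)/def2-SVP to M06-2X/6-31G(d)//B3LYP-D3(BJ)/def2-SVP the barrier, counted from the reactant at its lowest located minimum, rises by 1.3 kcal/mol; both barriers are in electronic energy in the gas phase.

The remaining single point uses ωB97X-D/def2-TZVP. What does the same saddle point carry there? The answer is a 13.7 kcal/mol barrier above the reactant at its lowest located minimum, in electronic energy at ωB97X-D/def2-TZVP//B3LYP-D3(BJ)/def2-SVP in the gas phase. For the two ends this single point has a reaction energy that comes to -23.7 kcal/mol between the reactant and the product, each at its lowest located minimum, in electronic energy at ωB97X-D/def2-TZVP//B3LYP-D3(BJ)/def2-SVP in the gas phase. From B3LYP-D3(BJ)/def2-SVP to ωB97X-D/def2-TZVP//B3LYP-D3(BJ)/def2-SVP the barrier, counted from the reactant at its lowest located minimum, rises by 1.3 kcal/mol; both barriers are in electronic energy in the gas phase.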